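`[CH2:6]=[S+:8][O-:9].c1ccc(C[C:3]#[CH:7])nc1>>c1ccc(C[C:3]2=[CH:7][O:9][S:8][CH2:6]2)nc1`

`[CH2:6]=[S+:8][O-:9].CCOC(=O)C[C:3]#[CH:7]>>CCOC(=O)C[C:3]1=[CH:7][O:9][S:8][CH2:6]1`

One class holds both reactions shown: taken from left to right as drawn, either one is a 1,3-dipolar cycloaddition of a sulfine (a thiocarbonyl oxide) to an alkyne.

One group is all that separates the two reactions: the 2-pyridyl member carries a pyridine ring, joined through the ring carbon next to nitrogen, where the ethoxycarbonyl member carries an ethyl ester group, joined through its carbonyl carbon. The left-hand side of each reaction holds two molecules. One is the sulfine, identical in both members: the methylene carbon C6 is double-bonded to S8, and S8 is bonded to O9, with a formal plus charge on S8 and a formal minus charge on O9. The other is a terminal alkyne, with C3 triple-bonded to C7. The right-hand side holds one neutral molecule with a ring of five atoms, running C3, C7, O9, S8, C6. Two bonds form, C6-C3 and O9-C7, and these close the ring. C6-S8 drops to a single bond. C3-C7, triple on the left, drops to a double bond. The formal charges on S8 and O9 are gone. The changed group stands on no atom whose bonds change. On both sides it sits on a methylene carbon bonded to C3, one carbon away from C3. On the right-hand side, that methylene carbon is a side chain on the ring.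

Which member has the lower, that is the more negative, reaction energy is said only for differences above 1.0 kcal/mol; only the level changes; the reaction energies stay electronic and in the gas phase; for both members the reaction energy is taken between the separate, relaxed molecules of the two sides, right-hand side less left-hand side; the same structures, those optimised at B3LYP-D3(BJ)/def2-SVP, are used at both levels.

The 2-pyridyl member has a reaction energy of -65.6 kcal/mol at B3LYP-D3(BJ)/def2-SVP, the ethoxycarbonyl member one of -67.2 kcal/mol; the ethoxycarbonyl member's reaction energy is the lower of the two, by 1.6 kcal/mol.

Taken at ωB97M-V/def2-TZVP, the reaction energy is -51.5 kcal/mol in the 2-pyridyl member's case and -53.3 kcal/mol in the ethoxycarbonyl member's: the ethoxycarbonyl member is lower in reaction energy by 1.8 kcal/mol.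

Subtracting the 2-pyridyl member's reaction energy from the ethoxycarbonyl member's gives the energy of a formal exchange: the ethoxycarbonyl member's reaction forwards, the 2-pyridyl member's backwards.

The shifts from B3LYP-D3(BJ)/def2-SVP to ωB97M-V/def2-TZVP are +14.1 kcal/mol (the 2-pyridyl member) and +13.9 kcal/mol (the ethoxycarbonyl member); the difference between the two changes by 0.2 kcal/mol, from -1.6 kcal/mol to -1.8 kcal/mol.

In this class, where 617 pairs of 500 reactions are counted, the median shift of a reaction energy is 11.7 kcal/mol in size, the median change of a difference 0.6 kcal/mol; eight in ten differences change by 1.9 kcal/mol or less; 470 pairs can be ranked at B3LYP-D3(BJ)/def2-SVP, and at ωB97M-V/def2-TZVP the ranking is unchanged in 400, reversed in none and lost, as too close, in 70; this pair is one of the pairs counted for the class.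

For one more pair from the class, the difference at B3LYP-D3(BJ)/def2-SVP serves as the estimate at ωB97M-V/def2-TZVP, to within 1.9 kcal/mol eight times out of ten; of the 470 ranked pairs the ranking survives in 400; a difference changes by 0.6 kcal/mol in the median, a reaction energy on its own shifts by 11.7 kcal/mol: at least twice as much; the counts compare one setting with the other and give no verdict on either level.

This pair: a change of 0.2 kcal/mol in the difference, within the 1.9 kcal/mol that covers eight pairs in ten; the ranking is the same both times: the ethoxycarbonyl member lies lower at B3LYP-D3(BJ)/def2-SVP and at ωB97M-V/def2-TZVP.

How often such an estimate holds was counted on some computed cases of the class; for further cases it may hold less often.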